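The forecaster judged the peroxide bond the weak point of `CC(C)Oc1ccc[n:8]c1.C[C:2](=[O:7])[O:9][OH:3]>>CC(C)Oc1ccc[n+:8]([O-:3])c1.C[C:2]([OH:7])=[O:9]`. As drawn, from left to right, this step is an oxidation of a pyridine at nitrogen to its N-oxide by a peracid. Partner A is `CC(C)Oc1ccc[n:8]c1`, which bears N8, and partner B is `C[C:2](=[O:7])[O:9][OH:3]`, which bears C2, O3, H3, O7 and O9. In partner A, N8 is the ring nitrogen, and the isopropoxy group stands on a ring carbon separated from N8 by one further ring carbon. In partner B, O3 carries H3 and is joined to O9; O9 is bonded to C2, which also carries the doubly bonded O7 and a methyl group. As drawn, N8-O3 and H3-O7 form, while O3-H3 and O3-O9 break. On the acid side, O9-C2 rises to a double bond and C2-O7 drops to a single bond.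

The forecaster reasoned that the lone pair of N8 should attack O3 along the axis of O3-O9, with O9 as the leaving group. H3 was expected to swing over to O7, so that the leaving fragment would depart as a neutral acid. The forecaster argued that the inductive pull of the isopropoxy group should slightly reduce the nucleophilicity of N8. The methyl group on partner B should make the acid a slightly poorer leaving group than a halogenated acid would be. N8 should be a decent nucleophile, though weaker than a tertiary aliphatic amine. The forecaster inferred a definite barrier height from these points. The forecaster reasoned that O3-O9 should be clearly stretched at the transition state, since its cleavage would be the main electronic event. The transfer of H3 was expected to trail, with H3 still bonded to O3 and O3-H3 somewhat elongated. The forecaster pictured the breaking of O3-O9 and the forming of N8-O3 as evenly matched, and it concluded that the transition state would be central.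

The saddle point in the calculation has a single imaginary frequency of 388i cm-1. The path has a single stage. Unless something else is named, barriers are counted from the complex of the two partners and given in electronic energy, in the gas phase, at ωB97M-V/def2-TZVP//B3LYP-D3(BJ)/def2-SVP. One set of structures, the saddle point and the minima on both sides as optimised at B3LYP-D3(BJ)/def2-SVP, gives a barrier in electronic energy above the complex of the two partners in the gas phase of 24.9 kcal/mol at B3LYP-D3(BJ)/def2-SVP, 27.7 kcal/mol at PBE0-D3(BJ)/def2-SVP, 25.5 kcal/mol at PBE0-D3(BJ)/def2-TZVP, 28.7 kcal/mol at ωB97X-D/6-311+G(d,p) and 30.4 kcal/mol at ωB97M-V/def2-TZVP. The blind forecast of 17.0 kcal/mol for the barrier in electronic energy above the complex of the two partners at ωB97M-V/def2-TZVP//B3LYP-D3(BJ)/def2-SVP in the gas phase came out 13.4 kcal/mol too low. For the whole step, the calculation arrives at a reaction energy of -30.6 kcal/mol between the minima at the two ends of the path, in electronic energy at ωB97M-V/def2-TZVP//B3LYP-D3(BJ)/def2-SVP in the gas phase.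

The cost of deformation divides between the partners: the electronic distortion energy of partner A at B3LYP-D3(BJ)/def2-SVP in the gas phase, 1.3 kcal/mol, is smaller than that of partner B, 32.0 kcal/mol. Against that stands an electronic interaction energy of -22.3 kcal/mol between the two distorted partners at the transition state at B3LYP-D3(BJ)/def2-SVP in the gas phase. On the orbital side, the gap from the HOMO of partner A to the LUMO of partner B at B3LYP-D3(BJ)/def2-SVP, 6.0 eV, is smaller than the gap from the HOMO of partner B to the LUMO of partner A at B3LYP-D3(BJ)/def2-SVP, 7.1 eV.

The geometry comes next. The peroxide link starts with O3-O9 measuring 1.43 Å at the reactant end of the path and reaches O3-O9 measuring 1.89 Å at the transition state. The forecast of 1.85 Å for O3-O9 came out 0.04 Å too short, which counts as a hit. The hydroxyl link at the same oxygen starts with O3-H3 measuring 1.01 Å at the reactant end of the path and stands at O3-H3 measuring 1.02 Å at the transition state. The forecast of 1.10 Å for O3-H3 came out 0.08 Å too long, which counts as a hit. The link to the ring nitrogen has N8-O3 measuring 1.82 Å, and then N8-O3 measuring 1.29 Å at the product end of the path. The migrating hydrogen shows H3-O7 measuring 1.60 Å at the transition state, and then H3-O7 measuring 1.01 Å at the product end of the path. The motion across the saddle point divides as well: of the stretching of the four forming and breaking bonds in the imaginary mode, O3-O9 makes up 48%, and of the stretching of the four forming and breaking bonds in the imaginary mode, N8-O3 makes up 44%.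

By bond order is meant the Wiberg bond order in the IAO basis, by charge the IAO charge, at B3LYP-D3(BJ)/def2-SVP. The transition state carries an N8-O3 bond order of 0.49 at the transition state and an O3-O9 bond order of 0.45. The ring nitrogen passes from -0.23 e on N8 at the reactant end of the path to -0.02 e on N8 at the transition state. At the other end of the peroxide link, the charge passes from -0.18 e on O9 at the reactant end of the path to -0.40 e on O9 at the transition state. How far has each bond come? O3-O9 has made 54% of its change in bond order, while N8-O3 has made 37% of its change in bond order. H3-O7 has made 25% of its change in bond order, and O3-H3 has made 1% of its change in bond order. On average the four forming and breaking bonds stand at 29% of their change in bond order. The blind forecast that the transition state would be central does not hold: the transition state is early.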